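`CC(=O)OC[C@:6]1(C(F)(F)F)[CH2:9][C:5](=O)[O:3]1`

The bonds to be made and broken all lie among four labelled atoms, C5, C6, C9 and O3, in the reaction `CC(=O)OC[C@:6]1(C(F)(F)F)[CH2:9][C:5](=O)[O:3]1>>CC(=O)OC[C:6](C(F)(F)F)=[O:3].O=[C:5]=[CH2:9]`. The step drawn here, read from left to right, is a [2+2] cycloreversion of a beta-lactone to a ketene and a carbonyl compound. The reactant `CC(=O)OC[C@:6]1(C(F)(F)F)[CH2:9][C:5](=O)[O:3]1` is built around a four-membered ring whose members run from C6 to C9, on to C5, on to O3 and back to C6. C5 is the lactone carbonyl carbon: besides its ring neighbours C9 and O3 it carries an exocyclic carbonyl oxygen. C9 is a ring methylene carbon with two hydrogens, and O3 is the ring oxygen that links C5 to C6. C6 is a stereocentre with four different neighbours: O3, C9, the carbon of a trifluoromethyl group and the methylene carbon of an acetoxymethyl side chain. The ester group of that side chain stands outside the ring, and none of its bonds changes. Of the four ring bonds, two break, C9-C6 and O3-C5, and these two share no atom. No bond forms between atoms that are unbonded in the reactant. The two remaining ring bonds stay in place, and each rises to a double bond, while the single molecule on the left becomes two molecules on the right. With C6-O3 as a double bond, C6 is the carbonyl carbon of the trifluoromethyl ketone `CC(=O)OCC(=O)C(F)(F)F`, which still bears the acetoxymethyl side chain. With C9-C5 as a double bond, C5 in the ketene `[CH2:9]=[C:5]=O` bears two double bonds, one to C9 and one to its exocyclic oxygen.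

In this class one molecule passes through the saddle point; level, geometries and harmonic frequencies: B3LYP-D3(BJ)/def2-SVP; an ideal gas, 298.15 K, 1 atm; barriers count from the reactant at its lowest located minimum. The Gibbs free energy of activation is the electronic barrier plus the changes in zero-point energy and thermal enthalpy, plus the entropy term, which is minus the temperature times the change in entropy. The barrier goes from 54.5 kcal/mol in electronic energy to 51.0 kcal/mol in free energy: by -3.5 kcal/mol. The entropy term alone comes to -0.9 kcal/mol: a single molecule keeps its translation and nearly all its rotation on the way to the saddle point. 166 reactions of the class are counted: their median correction is -3.4 kcal/mol, and four of five run from -4.2 kcal/mol to -2.7 kcal/mol; here it lies inside that range. For a further reaction of the class: its electronic barrier less 3.4 kcal/mol, margin 0.8 kcal/mol: enough in at least four of five counted reactions. What the median correction gives here, 51.1 kcal/mol, misses the computed 51.0 kcal/mol by 0.1 kcal/mol: inside the margin.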